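`c1ccc([C:3]#[N+:7][N-:6][C:1](c2ccoc2)=[CH2:4])cc1`

Which bonds have to be made and broken among the labelled atoms C1, C3, C4, N6 and N7 in this reaction: `c1ccc([C:3]#[N+:7][N-:6][C:1](c2ccoc2)=[CH2:4])cc1>>c1ccc([C:3]2=[N:7][N:6]=[C:1](c3ccoc3)[CH2:4]2)cc1`?

The step drawn here, read from left to right, is a 1,5-electrocyclisation of an N-vinyl nitrile imine.

One new bond joins two atoms that are apart in the reactant: C3-C4 forms. No pair of bonded atoms loses its connection altogether. The other changes lie in the drawn multiplicity of bonds already present.

What is each molecule? The reactant is an open chain with formal charges, positive on N7 and negative on N6. C3 is triply bonded to N7, N6 is singly bonded to both N7 and C1, and C1 is doubly bonded to C4, a methylene end. The product is a molecule with no formal charges, built around a five-membered ring in which two nitrogens stand next to each other.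

How do the drawn bonds differ between the two sides? C1-C4 drops to a single bond. N6-C1 rises to a double bond. C3-N7, triple in the reactant, is drawn double in the product.

What sits at the reacting atoms? C3 bears a phenyl group. C1 bears a furan ring, joined through a ring carbon that has no bond to the ring oxygen. C4 has two hydrogens and no other substituent, and in the product its carbon neighbours are C1 and C3.

A reaction energy is the difference between the reactant and the product, each at its lowest located minimum; only the level of the energy changes: the geometries are those of B3LYP-D3(BJ)/def2-SVP; all energies are electronic energies in the gas phase.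

This step's reaction energy is -41.3 kcal/mol at B3LYP-D3(BJ)/def2-SVP and -52.0 kcal/mol at ωB97M-V/def2-TZVP, a shift of -10.7 kcal/mol.

In this class, with 133 steps counted, the shift has its median at -11.2 kcal/mol; -12.4 kcal/mol to -10.3 kcal/mol holds eight of ten; this step is among those counted and lies inside that span.

For a further step in this class, the reaction energy at ωB97M-V/def2-TZVP is estimated as the one at B3LYP-D3(BJ)/def2-SVP less 11.2 kcal/mol, with a margin of 1.2 kcal/mol (how far the span above reaches from its median); that margin is on the change of level alone.

On this step: -41.3 kcal/mol less 11.2 kcal/mol gives -52.5 kcal/mol; the calculation at ωB97M-V/def2-TZVP has -52.0 kcal/mol, a gap of 0.5 kcal/mol, inside the margin.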